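Notes on diazomethane plus a branched alkene. Read the groups off the drawing. The alkene `[CH2:6]=[C:5](C)C(C)C` has C5 and C6 joined by the double bond. C5 carries a methyl and an isopropyl group, and C6 is a plain methylene end with two hydrogens and nothing else. Diazomethane `[CH2:7]=[N+:3]=[N-:4]` is a chain of three heavy atoms: C7 with two hydrogens, the central N3 with a formal plus charge, and the terminal N4 with a formal minus charge. The ends of this chain are C7 and N4, and each of them has to find one alkene carbon.

That gives a fork with two branches. On the substituted carbon at nitrogen path, C7-C6 forms and N4-C5 forms, and the product is `CC(C)[C@]1(C)CCN=N1`. The labelled reaction for this branch is `[CH2:7]=[N+:3]=[N-:4].CC(C)[C:5](C)=[CH2:6]>>CC(C)[C@@:5]1(C)[N:4]=[N:3][CH2:7][CH2:6]1`. On the substituted carbon at carbon path, C7-C5 forms and N4-C6 forms, and the product is `CC(C)[C:5]1(C)[CH2:7][N:3]=[N:4][CH2:6]1`. Each product is a ring of five atoms with the two nitrogens side by side and with the methyl and the isopropyl on C5. In both branches C5-C6 drops to a single bond and C7-N3 drops to a single bond. The question is which end of the chain lands on C5.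

The forecaster reasoned that C7 would act as the nucleophilic end of the chain and N4 as the end that accepts electrons. It reasoned that the two alkyl groups on C5 would push electron density toward C6, and that positive character would gather on C5. The forecaster mistakenly judged that pairing C7 with C6 and N4 with C5 would be the electronically matched combination; those polarities would instead match C7 with C5 and N4 with C6. It argued that the methyl and the branched isopropyl on C5 would obstruct C7 on its approach, and that the slender nitrogen end would reach that carbon far more easily. The forecaster expected that the substituted carbon at nitrogen path would have the lower barrier. It guessed a size for the gap as well.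

The level is ωB97M-V/def2-TZVP//B3LYP-D3(BJ)/def2-SVP in the gas phase and the energies are given in electronic energy, unless something else is named; a barrier is counted from the separated molecules. The pair of barriers: the blind forecast that the substituted carbon at nitrogen path would have the lower barrier holds: the barrier in electronic energy above the separated molecules at ωB97M-V/def2-TZVP//B3LYP-D3(BJ)/def2-SVP in the gas phase on the substituted carbon at nitrogen path, 17.4 kcal/mol, is lower than that on the substituted carbon at carbon path, 19.4 kcal/mol. On the size of the separation, the blind forecast of 3.5 kcal/mol for the gap by which the substituted carbon at nitrogen path would lie below the other, both barriers taken in electronic energy above the separated molecules at ωB97M-V/def2-TZVP//B3LYP-D3(BJ)/def2-SVP in the gas phase, came out 1.5 kcal/mol too large, which counts as a hit.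

Next, what the two saddle points look like, starting with the bonds being made. In each, the reacting atoms form a ring of five atoms: C5, C6, C7, N3 and N4. Bond orders are Wiberg bond orders in the IAO basis, at B3LYP-D3(BJ)/def2-SVP. Take the branch with N4 going to C5. The optimised structure there has C7-C6 at 2.25 Å and N4-C5 at 2.33 Å at the transition state of the substituted carbon at nitrogen path. Beside those distances stand the bond orders: C7-C6 stands at 35% of its change in bond order, and N4-C5 stands at 28% of its change in bond order.

Now the other branch, with C7 going to C5. Here the saddle point has C7-C5 at 2.24 Å and N4-C6 at 2.28 Å at the transition state of the substituted carbon at carbon path. For the progress of the same two bonds, C7-C5 stands at 36% of its change in bond order, and N4-C6 stands at 32% of its change in bond order. C7-C5 and N4-C6 are about equally far along at the transition state of the substituted carbon at carbon path. Looking at the pair of structures side by side, the transition state is early in both paths.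

Back to energies. In energy the two saddle points stand apart: the barrier in electronic energy above the separated molecules at ωB97M-V/def2-TZVP//B3LYP-D3(BJ)/def2-SVP in the gas phase of the substituted carbon at carbon path lies 2.0 kcal/mol above that of the substituted carbon at nitrogen path. Between the two branches, the substituted carbon at nitrogen path is favoured over the substituted carbon at carbon path, of the paths computed. Now the closed rings at the end of each branch, the two products drawn above: the reaction energy in electronic energy between the separate, relaxed molecules of the two sides at ωB97M-V/def2-TZVP//B3LYP-D3(BJ)/def2-SVP in the gas phase on the substituted carbon at nitrogen path, -40.5 kcal/mol, is lower than that on the substituted carbon at carbon path, -37.2 kcal/mol. For my later self, the same two saddle points also have barriers at the level used for the geometries: the barrier in electronic energy above the separated molecules at B3LYP-D3(BJ)/def2-SVP in the gas phase on the substituted carbon at carbon path, 15.9 kcal/mol, is higher than that on the substituted carbon at nitrogen path, 13.4 kcal/mol.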